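`CC[NH+:6](CC)[BH3-:3].C[CH:9]=[O:4]`

The question: the bonds H6-O4 and H3-C9 have to be made and the bonds H6-N6 and B3-H3 have to be broken in `CC[NH+:6](CC)[BH3-:3].C[CH:9]=[O:4]>>CC[N:6](CC)[BH2:3].C[CH2:9][OH:4]`; what barrier does this step have, and what does it say for a next step of the class?

As drawn, from left to right, this step is a transfer of two hydrogens from an amine borane to a carbonyl group.

The amine borane `[BH3-:3][NH+:6](CC)CC` is the source of both hydrogens. Its nitrogen, N6, carries two ethyl groups, the hydrogen H6 and the boron B3, and is drawn with a formal positive charge. Its boron, B3, carries N6 and three hydrogens, one of them H3, and is drawn with a formal negative charge. H6 and H3 stand on neighbouring atoms, joined through the B3-N6 bond.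

The carbonyl partner `C[CH:9]=[O:4]` is acetaldehyde. Its carbonyl carbon, C9, carries a methyl group and one hydrogen and is double-bonded to the oxygen O4, which carries nothing else. Neither atom bears a formal charge. The two hydrogens go to the two ends of this double bond: H3, from boron, forms H3-C9 at the carbon, and H6, from nitrogen, forms H6-O4 at the oxygen. C9-O4 drops to a single bond.

On the right, `[BH2:3][N:6](CC)CC` is neutral as drawn: N6 now bears the two ethyl groups and B3, and B3 bears two hydrogens. In `C[CH2:9][OH:4]`, ethanol, C9 bears the methyl group and two hydrogens, the former H3 among them, and O4 bears the former H6.

The geometries come from B3LYP-D3(BJ)/def2-SVP; the barriers, electronic energies in the gas phase, count from the complex of the two partners. A complex of the two molecules lies 13.1 kcal/mol below them at B3LYP-D3(BJ)/def2-SVP, and the saddle point 0.5 kcal/mol below them: counted from the separated molecules the barrier would be negative, so the barriers here count from the complex. Keep basis-set superposition in mind: with a double-zeta basis, partners that sit close use each other's basis functions, so the complex and the saddle point both come out a few kcal/mol too low relative to the separated molecules. Between B3LYP-D3(BJ)/def2-SVP and ωB97M-V/def2-TZVP this step's barrier moves by +4.1 kcal/mol: from 12.6 kcal/mol to 16.7 kcal/mol. The class's own record, 155 steps computed alike: a median move of +3.4 kcal/mol, eight of ten from +2.4 kcal/mol to +4.3 kcal/mol: this step lies inside that span. The barrier at B3LYP-D3(BJ)/def2-SVP with the class's median added came within 1.0 kcal/mol of the barrier at ωB97M-V/def2-TZVP in eight of ten or more of these steps: allow for as much on a next step of the class. This step's own sum, 16.0 kcal/mol, misses its barrier at ωB97M-V/def2-TZVP by 0.7 kcal/mol: within the allowance; without the median added the miss is 4.1 kcal/mol; this step is one of the 155 steps counted.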